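A: Start with the bonds in `FC(F)(F)O[C@H:9]1[CH2:8][C:3](c2ccccc2)=[N:1]1>>FC(F)(F)O/[CH:9]=[N:1]/[C:3](c1ccccc1)=[CH2:8]`. C8-C9 breaks. C3-N1 drops to a single bond, C8-C3 rises to a double bond and N1-C9 rises to a double bond.

B: What does the left side hold?

A: The reactant holds a four-membered ring. C9 carries the trifluoromethoxy group through its oxygen, C3 carries the phenyl ring, and C8 is a methylene carbon between them. N1 is bonded to C9 and C3.

B: And the right side?

A: An open chain runs C9, N1, C3, C8, with the same two groups on C9 and C3, and C8 is a terminal methylene.

B: Does N1 stay attached to both carbons?

A: Yes. N1 has C9 and C3 as neighbours on both sides of the arrow. On the right, C8 is bonded to C3 alone among the heavy atoms.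

B: What class does that make it?

A: The step drawn here, read from left to right, is a four-electron ring opening of a 1-azetine.

B: That leaves the path itself. Which bond do we watch, and on what scale?

A: We watch C8-C9, the one bond drawn as broken. What follows is electronic energy at B3LYP-D3(BJ)/def2-SVP in the gas phase wherever nothing else is named, with each barrier counted from the minimum at the reactant end of the path. Bond orders are Wiberg bond orders in the IAO basis.

B: Where does C8-C9 stand near the start of the stretch in which the bonds change?

A: In the calculation, at 1% of the stretch of the path in which the bonds change the electronic energy at B3LYP-D3(BJ)/def2-SVP in the gas phase is 10.1 kcal/mol above the minimum at the reactant end of the path, with C8-C9 at 1.68 Å (bond order 0.92).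

B: Where does the transition state lie?

A: The transition state comes at 39% of the stretch of the path in which the bonds change.

B: How high is that saddle point?

A: The climb comes out as a barrier of 26.3 kcal/mol in electronic energy above the minimum at the reactant end of the path at B3LYP-D3(BJ)/def2-SVP in the gas phase. Beside it stands a barrier of 29.1 kcal/mol in electronic energy above the minimum at the reactant end of the path at ωB97M-V/def2-TZVP//B3LYP-D3(BJ)/def2-SVP in the gas phase.

B: How far have the bond changes come there?

A: Judged by how far the bond changes have come, the transition state is central.

B: At which place on the stretch does C8-C9 reach its midpoint?

A: C8-C9 is half changed at 41% of the stretch of the path in which the bonds change.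

B: How many stages does the path have?

A: The path runs in one stage.

B: Now the other side of the saddle point. Where does C8-C9 stand toward the close of the stretch?

A: At 96% of the stretch of the path in which the bonds change the electronic energy at B3LYP-D3(BJ)/def2-SVP in the gas phase is 8.7 kcal/mol above the minimum at the reactant end of the path, with C8-C9 at 2.56 Å (bond order 0.10). At 96% of that stretch the path is not yet at its end: the energy there lies 16.3 kcal/mol above the minimum at the product end of the path. The step carries a reaction energy of -7.6 kcal/mol in electronic energy between the minima at the two ends of the path at B3LYP-D3(BJ)/def2-SVP in the gas phase.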